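The question is this: for the step `c1cc(F)c(Nc2ccc(cc2)C#N)cc1Nc1c(C)cc(/[CH:1]=[CH:7]/C#N)cc1C.[CH:5]1[CH:6]=[CH:3]C[CH:8]=1>>c1cc(c(Nc2ccc(cc2)C#N)cc1Nc1c(C)cc([C@@H:1]2[C@@H:3]3C[C@@H:8]([CH:5]=[CH:6]3)[C@H:7]2C#N)cc1C)F`, which bonds change, how do those bonds look at the transition state, and how high does the barrier lie?

C1-C3 and C7-C8 have to form, and the drawn structures show no bond that has to break. C1-C7, C3-C6 and C5-C8 each drop to a single bond, and C6-C5 becomes double. In kind, the step is a Diels-Alder reaction.

Next come the groups on the reacting atoms. In the substrate, C1 carries the aromatic ring, whose two methyl groups flank the amine nitrogen, and C7 carries the cyano group; each of the two atoms also bears one hydrogen. In the cyclopentadiene, C3 and C8 are both bonded to the methylene carbon of the ring, and C6 and C5 form the inner pair of the diene unit. The two ends of the substrate's double bond therefore carry different groups, whereas C3 and C8 carry the same ones.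

That leaves three open questions. Do the two new bonds have the same length at the transition state? How do the bond orders of all the changing bonds compare there? Which partner gives up electrons?

GFN2-xTB yielded both the charges and the Wiberg bond orders.

How high is the step, and where does its energy finish?

Both energies and geometries were taken from a neural network potential, OrbMol v2. The potential was trained to match ωB97M-V with def2-TZVPD. Energies and geometries both include a correction from a small network trained on similar steps at the potential's target DFT level.

C7-C8 in the transition state, 2.23 Å, is longer than C1-C3, 2.18 Å. For comparison, the optimised product structure has C1-C3 at 1.57 Å at the product end of the path and C7-C8 at 1.57 Å at the path's product end.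

The two new bonds carry C1-C3 with a bond order of 0.33 in the transition state and C7-C8 with a bond order of 0.30. The three bonds drawn double in the reactants appear as C1-C7 with a bond order of 1.41, C3-C6 with a bond order of 1.46 and C5-C8 with a bond order of 1.46. The bond drawn single between the two double bonds of the cyclopentadiene shows C6-C5 with a bond order of 1.40.

On the direction of electron flow, the cyclopentadiene has given up electron density at the transition state, and the substrate has taken up electron density at the saddle point.

Barriers are counted from the complex of the two partners, as gas-phase electronic energy.

The computation shows a 20.7 kcal/mol barrier. For the step as a whole, it finds a -20.2 kcal/mol reaction energy, from one end of the path to the other. One conformer and arrangement of the partners was followed, and a lower one may exist. The nitrile group on the alkene lies under the diene (endo), and the other approach is not told here.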